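How high is the barrier of the step `c1([c:2]c(OC[CH:4]=[CH2:8])c(O)c(c1)Cn1c2c(c(ncn2)N)nc1)OCC1CCCC1>>c12ncn(Cc3cc(OCC4CCCC4)[c:2]4[CH2:8][CH:4]COc4c3O)c1ncnc2N`?

The step is a closure of a six-membered ring by an aryl radical at an allyl group.

Which bonds change? The radical centre is C2, a carbon of the benzene ring. One new bond is drawn, C8-C2, and none breaks. C8 is the terminal methylene carbon of the allyl group, and C8-C4 becomes a single bond. In the product the radical centre stands on C4, inside the new ring.

What sits next to the reacting atoms? One neighbour of C2 carries the allyloxy oxygen, which tethers C4 and C8 to the benzene ring through a methylene group. The other neighbour of C2 carries the cyclopentylmethoxy group. Further round the ring stand a hydroxyl group and the methylene link to the adenine unit.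

How far apart do C8 and C2 stand at the transition state, and what has become of the double bond there? The saddle point has a C8-C2 distance of 2.28 Å in the transition state, beside C8-C4 at 1.35 Å in the transition structure. The reactant has C8-C4 at 1.32 Å at the reactant end. The product has C8-C2 of length 1.51 Å at the path's product end and C8-C4 at 1.48 Å at the path's end.

What does that geometry cost, and where does the step come out? For the energies, gas-phase free energy (low modes treated after Grimme, 298 K, 1 atm) is meant, measured from the starting minimum. OrbMol v2 (a neural network potential) supplied the energies and coordinates. For this ring closure the computation returns a barrier that comes to 8.5 kcal/mol. The same calculation gives a reaction energy of -35.9 kcal/mol between the minima at either end. The path was followed from one initial conformer. The potential was fitted to ωB97M-V with def2-TZVPD.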